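How far along its path does the saddle point of this step lie, `CN1[CH2:5][CH:4]=[C:8](c2cccc(F)c2)[CH2:9]1>>Cn1[cH:5][cH:4][c:8](-c2cccc(F)c2)[cH:9]1.[H][H]`, and does that go with the rest of its class?

H5-H9 has to be made, and H5-C5 and C9-H9 have to be broken. H5 leaves C5, H9 leaves C9, and the two hydrogens end up bonded to each other in one molecule. Now read the two sides of the arrow. The reactant is a five-membered ring of one nitrogen and four carbon atoms, with one carbon-carbon double bond in it. On the right stand two molecules: dihydrogen, and a five-membered ring of the same kinds of atoms, which holds two carbon-carbon double bonds when it is written with alternating bonds.

As drawn, from left to right, this step is a loss of dihydrogen from a five-membered ring (a 1,4-elimination across the ring).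

Walk round the ring from the nitrogen. The nitrogen bears a methyl group and is bonded to C5 and to C9, so both carbons that give up a hydrogen sit right next to it. C5 carries two hydrogens in the reactant: H5 and one that stays. C9 likewise carries H9 and one that stays. C4 is bonded to C5, carries one hydrogen and is joined by the double bond to C8. C8 carries no hydrogen. It bears the aryl group, a phenyl ring with fluorine at a meta position to the bond that links the two rings, and it is bonded to C9. The two carbons that give up hydrogen therefore have different neighbours in the ring: C5 has C4, which bears only hydrogen, and C9 has C8, which bears the fluorophenyl group.

On the right of the arrow, C5 and C9 each keep one hydrogen, the methyl group stays on the nitrogen and the fluorophenyl group stays on C8. Written with alternating bonds, C5-C4 rises to a double bond and C8-C9 rises to a double bond, while C4-C8 drops to a single bond. The three bonds to hydrogen, H5-H9, H5-C5 and C9-H9, are the ones to watch along the path.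

How far a bond has come means the share that it has made of its change in Wiberg bond order between the path's two ends; energies are electronic, at B3LYP-D3(BJ)/def2-SVP, in the gas phase, counted from the minimum at the reactant end of the path.

45.7 kcal/mol up to the saddle point, +3.0 kcal/mol from end to end of the path.

At the saddle point H5-H9 measures 1.12 Å (bond order 0.39), H5-C5 measures 1.51 Å (bond order 0.47) and C9-H9 measures 1.49 Å (bond order 0.49).

On the mean the three forming and breaking bonds have come 45% of their way at the saddle point; the 128 steps of its class computed alike show a median of 47%, eight of ten between 45% and 55%: this step lies at the lower edge of that span, within a point of its end.

Cut in two at their median reaction energy, +10.1 kcal/mol, these steps part so: the less uphill half has its saddle points at a median of 45%, the other half at 48%: in this class the bonds have come less far at the saddle points of the less uphill steps; this step is of the less uphill half.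

Three classes, computed alike and ordered by their median reaction energies, each with that median and, behind it, the median of how far the bonds have come at its saddle points: a 1,3-dipolar cycloaddition of a nitrile imine to an alkyne, 149 steps: -107.9 kcal/mol, 15%; a [2+2] cycloaddition of a ketene with an alkene to a cyclobutanone, 53 steps: -28.4 kcal/mol, 41%; this step's class, 128 steps: +10.1 kcal/mol, 47%.

On a next step of this step's class allow for 8 points to either side of the class's median: eight of ten or more of its steps lie within that; less far the less uphill that next step is.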